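Start with the drawing: `c12c(cccc2)c(Cc2ccccc2)nn(C[CH:5]=[CH2:1])c1=O.C1CC([C:7]#[N+:8][O-:2])CCC1>>C1(CCCCC1)[C:7]1[CH2:1][C@@H:5](Cn2c(=O)c3c(c(n2)Cc2ccccc2)cccc3)[O:2][N:8]=1`. C1 is a terminal methylene carbon, double-bonded to C5. C5 bears one hydrogen and a methylene group, and that methylene joins it to a ring nitrogen of the substrate. C7 carries the cyclohexyl ring and is triple-bonded to N8. N8 bears a formal positive charge, and O2, bonded to it, a formal negative one.

In kind, the step is a cycloaddition of a nitrile oxide to a terminal alkene.

Which bonds have to change? The new bonds are C1-C7 and C5-O2. C1-C5 drops to a single bond. C7-N8 is drawn triple in the reactant and double in the product.

What might the structures promise? The forecaster saw the structures, the changing bonds, the method and what was asked, but no number. The forecaster judged the alkene to be unactivated and to behave much like a simple monosubstituted olefin. The forecaster expected C1-C7 to be the shorter forming bond at the transition state, because C7 had to bend and the terminal carbon was open to attack. C5-O2 should be noticeably longer there. The forecaster assumed an intrinsic barrier typical of additions to simple alkenes. It reasoned that the phthalazinone and its polar carbonyl group would keep the dipole bound through electrostatic contact. It argued that part of that contact would be lost at the alkene and that this loss would add to the intrinsic barrier. Behind both geometries and energies stands OrbMol v2, a neural network potential. The potential was built to copy ωB97M-V/def2-TZVPD. Geometries and energies both carry a correction from a small network trained on similar steps at the potential's target DFT level.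

How far apart are the reacting atoms at the transition state? The optimised structure has lengths of 2.17 Å for C1-C7 and 2.25 Å for C5-O2 in the transition structure. The guess of 2.25 Å for C1-C7 ended up 0.08 Å too long. The forecast of 2.40 Å for C5-O2 came out 0.15 Å too long. For comparison, the new bonds appear as C1-C7 measuring 1.51 Å at the product end and C5-O2 measuring 1.44 Å at the product end.

What do the bonds themselves look like in that picture? Charges and Wiberg bond orders were taken from GFN2-xTB. The new bonds show a bond order of 0.28 for C1-C7 at the transition state and a bond order of 0.20 for C5-O2. The saddle point also has a bond order of 1.68 for C1-C5, a bond order of 2.11 for C7-N8 and a bond order of 1.36 for N8-O2.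

Which partner gives electrons? The substrate has given up electron density at the saddle point. In return, the cyclohexyl nitrile oxide has taken up electron density at the saddle point.

How high is the step? Gas-phase electronic energy is meant, measured from the partners' complex. The calculation puts the climb at an activation barrier of 18.8 kcal/mol. The blind forecast of 16.5 kcal/mol for the barrier turned out 2.3 kcal/mol too low. One conformer and arrangement of the partners was followed, and a lower one is not ruled out.

Where does the step end? The isoxazoline product closes the step with a -44.8 kcal/mol reaction energy, between the two end minima.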